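Take the drawing as it stands: `c1c2c(ccc1O)[C@@]1(CC=C(C)C)Oc3c4c([c:7]c(c3C(=O)[C@@]1(O)O2)OC[CH:9]=[CH2:8])O[C@H](C(=C)C)C4>>c1cc(O)cc2O[C@@]3(C(c4c5OC[CH:9][CH2:8][c:7]5c5O[C@H](C(=C)C)Cc5c4O[C@]3(CC=C(C)C)c12)=O)O`. C7 is a ring carbon of the benzene ring, and it bears the unpaired electron and no hydrogen. One neighbour of C7 on that ring carries the ether oxygen of an allyl group. The other neighbour carries a ring oxygen. Along the allyl chain, the oxygen is followed by a methylene group, then by C9, and C9 is joined by a double bond to the terminal methylene carbon C8. The side chains with their own double bonds stand on other carbons, and the drawing leaves them unchanged.

Which bonds change? One bond forms, C8-C7. C8-C9 drops to a single bond, and in the product C9 bears the unpaired electron. The new ring holds C7, its oxygen-bearing neighbour, the ether oxygen, the methylene group, C9 and C8. The reaction is a six-membered ring closure by an aryl radical on an allyl group.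

How far apart are the two joining carbons at the saddle point? The calculation returns C8-C7 at 2.38 Å at the transition state.

And what has happened to the allyl double bond in that picture? The optimised structures have C8-C9 of length 1.32 Å at the reactant end and C8-C9 at 1.34 Å in the transition structure. The new ring carries a C8-C7 distance of 1.51 Å at the path's end and C8-C9 at 1.48 Å at the path's product end.

How high is the barrier to this closure, and where does the step finish in energy? For the energies, the scale is gas-phase electronic energy, from the starting minimum. A neural network potential named OrbMol v2 produced energies and coordinates. The ring closure faces a barrier that comes to 3.8 kcal/mol. The step comes out with a -42.4 kcal/mol reaction energy between the two end minima. The path was traced from one initial conformer. The potential imitates ωB97M-V/def2-TZVPD.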